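Notes to self on the ring closure of `N/[C:5](C[C:9](O)=[O:8])=[CH:1]\O` to `N[C@:5]12C[C@@:9]1(O)[O:8][C@@H:1]2O`. Start with the charges on the four reacting atoms. The calculation gives C9 carrying an IAO charge of 0.53 e at the reactant end of the path and O8 carrying an IAO charge of -0.44 e. On the alkene side there is C5 carrying an IAO charge of -0.02 e, next to C1 carrying an IAO charge of 0.07 e.

Now the bookkeeping from the drawings. C9 is the acid carbon, bearing a hydroxyl group and the carbonyl oxygen O8. C5 bears the amino group and is joined to C9 through one methylene carbon. C1 is the alkene end that bears a hydroxyl group. Two new bonds are needed: C9-C5 forms, which closes a three-membered carbon ring, and C1-O8 forms, which closes a four-membered ring holding O8. In the drawings C5-C1 drops to a single bond, and C9-O8 drops to a single bond as well. The reacting atoms C5, C1, O8 and C9 make a ring of four at the transition state.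

Questions to carry forward: how close are the two pairs of atoms at the saddle point? Has one new bond come further than the other? Does charge build up anywhere?

Geometry: the saddle point shows C9-C5 at 1.66 Å and C1-O8 at 1.99 Å at the transition state. For reference, the finished bicycle has a C9-C5 distance of 1.51 Å at the product end of the path and a C1-O8 distance of 1.47 Å.

On the question of progress, at the transition state C9-C5 is further along than C1-O8. In detail, C9-C5 has come 69% of the way from its reactant to its product Wiberg bond order at the transition state, while C1-O8 has come 40% of the way from its reactant to its product Wiberg bond order. The two old double bonds show a Wiberg bond order (IAO basis) of 1.07 for C5-C1 and a Wiberg bond order (IAO basis) of 1.18 for C9-O8.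

On the question of charge, the calculation gives C1 carrying an IAO charge of 0.27 e and O8 carrying an IAO charge of -0.62 e.

As for position and shape, the transition state is central, and the path runs in one stage.

Finally the energies, all at B3LYP-D3(BJ)/def2-SVP, gas phase. What does the climb cost, and where does the step end? This level gives a barrier of 69.3 kcal/mol in electronic energy above the minimum at the reactant end of the path, and for the whole step a reaction energy of 51.3 kcal/mol in electronic energy.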